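Let's read this molecule together before we ask anything of it: `Cl/[CH:1]=[C:7](c1ccccc1)/[CH:9]=[CH:10]\[CH:5]=[CH:6]/[CH3:8]`. At one terminus you see the methyl carbon C8, attached to C6 and carrying the hydrogen H8 that will travel. At the other terminus sits C1, which bears a chlorine atom and is double bonded to C7. C7 carries the phenyl ring and is joined to C9. Between C9 and C6 you can read off a chain: C9 is double bonded to C10, C10 is singly bonded to C5, and C5 is double bonded to C6. So you have three carbon-carbon double bonds in a row, with single bonds between them, and a methyl group at one terminus.

Where can H8 go? You have two candidates to consider, and the first is the one-seven hydrogen shift to ZZ-triene: `Cl/[CH:1]=[C:7](c1ccccc1)/[CH:9]=[CH:10]\[CH:5]=[CH:6]/[CH3:8]>>Cl[CH2:1]/[C:7](c1ccccc1)=[CH:9]\[CH:10]=[CH:5]/[CH:6]=[CH2:8]`. Here H8-C8 breaks and H8-C1 forms. C8-C6, C5-C10 and C9-C7 each rise to a double bond, while C6-C5, C10-C9 and C7-C1 each drop to a single bond. C1 ends up with two hydrogens beside its chlorine. The second candidate is the one-five hydrogen shift to ZZ-triene: `Cl/C=C(c1ccccc1)/[CH:9]=[CH:10]\[CH:5]=[CH:6]/[CH3:8]>>Cl/C=C(\c1ccccc1)[CH2:9]/[CH:10]=[CH:5]\[CH:6]=[CH2:8]`. Here H8-C8 breaks as well, and H8-C9 forms. C8-C6 and C5-C10 each rise to a double bond, while C6-C5 and C10-C9 each drop to a single bond. The double bond between C1 and C7 stays as drawn, and C9 ends up with two hydrogens.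

What would you forecast from these drawings alone? The forecaster reasoned that the shorter array would have to bend sharply. It thought that the framework would resist a hydrogen bridging two carbons still fairly far apart. The forecaster pictured the longer chain twisting into a helix with much less effort. It argued that the phenyl group on C7 would stabilize the migrating framework. It argued too that the chlorine on C1 would help that terminus accept the hydrogen. The forecaster reasoned that the one-seven product would keep the whole triene in conjugation with the phenyl ring. It reasoned that the one-five product would break conjugation at C9. The forecaster expected that the one-seven path would have the lower barrier, and it guessed a size for the gap.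

The level is ωB97M-V/def2-TZVP//B3LYP-D3(BJ)/def2-SVP in the gas phase and the energies are given in electronic energy, unless something else is named; a barrier is counted from the reactant at its lowest located minimum. The blind forecast that the one-seven hydrogen shift to ZZ-triene path would have the lower barrier holds: the barrier in electronic energy above the reactant at its lowest located minimum at ωB97M-V/def2-TZVP//B3LYP-D3(BJ)/def2-SVP in the gas phase on the one-five hydrogen shift to ZZ-triene path, 40.7 kcal/mol, is higher than that on the one-seven hydrogen shift to ZZ-triene path, 28.9 kcal/mol. Concerning the gap, the blind forecast of 6.0 kcal/mol for the gap by which the one-seven hydrogen shift to ZZ-triene path would lie below the other, both barriers taken in electronic energy above the reactant at its lowest located minimum at ωB97M-V/def2-TZVP//B3LYP-D3(BJ)/def2-SVP in the gas phase, came out 5.8 kcal/mol too small.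

Where does that leave the fork? The barrier in electronic energy above the reactant at its lowest located minimum at ωB97M-V/def2-TZVP//B3LYP-D3(BJ)/def2-SVP in the gas phase of the one-five hydrogen shift to ZZ-triene path lies 11.8 kcal/mol above that of the one-seven hydrogen shift to ZZ-triene path. On these figures, the one-seven hydrogen shift to ZZ-triene path is favoured over the one-five hydrogen shift to ZZ-triene path, of the paths computed.

Now, what sets the two transition states apart? To answer, you need a common language for bonds in motion. By bond order is meant the Wiberg bond order in the IAO basis, by charge the IAO charge, at B3LYP-D3(BJ)/def2-SVP. How far along the path does each saddle point lie? The transition state is central in both paths. Now watch the two bonds at H8 on each path. At the transition state of the one-seven hydrogen shift to ZZ-triene path, H8-C8 and H8-C1 are about equally far along, and H8-C8 and H8-C9 are about equally far along at the transition state of the one-five hydrogen shift to ZZ-triene path. Does the overall progress differ? The two paths are about the same in the mean share of their change in bond order that the two forming and breaking bonds have made, the charge on C8 and the synchronicity, all at the transition state.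

What about the atoms of the moving array? Look at the travelling hydrogen: the charge on H8 at the transition state of the one-seven hydrogen shift to ZZ-triene path, 0.16 e, is more positive than that at the transition state of the one-five hydrogen shift to ZZ-triene path, 0.13 e. On the carbon receiving it, the one-seven path shows a charge of -0.20 e on C1 at the transition state of the one-seven hydrogen shift to ZZ-triene path, and the one-five path shows a charge of -0.21 e on C9 at the transition state of the one-five hydrogen shift to ZZ-triene path.

And the two product sides? The reaction energy in electronic energy between the separate, relaxed molecules of the two sides at ωB97M-V/def2-TZVP//B3LYP-D3(BJ)/def2-SVP in the gas phase on the one-seven hydrogen shift to ZZ-triene path, -1.5 kcal/mol, is lower than that on the one-five hydrogen shift to ZZ-triene path, 2.1 kcal/mol.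

For the method that supplied the geometries, the barrier in electronic energy above the reactant at its lowest located minimum at B3LYP-D3(BJ)/def2-SVP in the gas phase on the one-seven hydrogen shift to ZZ-triene path, 22.8 kcal/mol, is lower than that on the one-five hydrogen shift to ZZ-triene path, 38.8 kcal/mol.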